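The bond that has to break in `CO[C@H:8]1[CH:9]=[C:1](C=O)[C:4]1=O>>CO/[CH:8]=[CH:9]\[C:1](C=O)=[C:4]=O` is C4-C8, and every pair of atoms bonded in the product is already bonded in the reactant. As drawn, from left to right, this step is an electrocyclic ring opening of a cyclobutenone to a vinylketene. The reactant is a four-membered cyclic ketone with one double bond in the ring. Its ring atoms are C4, the carbonyl carbon; C1, which bears a formyl group; C9, which bears one hydrogen; and C8, which bears one hydrogen and a methoxy group and is a stereocentre as drawn. The product is an open chain that runs from the methoxy group through C8, C9 and C1 to C4 and ends in the oxygen on C4. C9-C8 rises to a double bond, drawn with the methoxy group and C1 cis across it. C4-C1 rises to a double bond, and C4 then carries two double bonds, one to C1 and one to its oxygen. C1-C9 drops to a single bond. The stereocentre at C8 is gone on the product side. Both levels are run on one set of geometries, from B3LYP-D3(BJ)/def2-SVP; all energies are electronic energies in the gas phase; reaction energies are differences between the reactant and the product, each at its lowest located minimum. This step's reaction energy is -19.8 kcal/mol at B3LYP-D3(BJ)/def2-SVP and -20.5 kcal/mol at B3LYP-D3(BJ)/def2-TZVP; the shift is -0.7 kcal/mol. Over 919 counted steps of this class, the same change of level shifts the reaction energy by -1.8 kcal/mol in the median, by -2.9 kcal/mol to -0.7 kcal/mol in eight of ten; among those counted, this step lies at the upper end of that span. For a further step of this class, take 1.8 kcal/mol off its reaction energy at B3LYP-D3(BJ)/def2-SVP to estimate the one at B3LYP-D3(BJ)/def2-TZVP, with a margin of 1.1 kcal/mol, as far as that span reaches from the median; the margin is on the shift between the two levels alone, not on how accurate either level is. On this step: -19.8 kcal/mol less 1.8 kcal/mol gives -21.6 kcal/mol, where B3LYP-D3(BJ)/def2-TZVP gives -20.5 kcal/mol, a gap of 1.1 kcal/mol, inside the margin.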